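`N#Cc1ccc(-c2cc[c:8](-[c:7]3[n:6][o:4][c:2](=O)[o:1]3)cn2)cc1`

Which of the bonds C8-N6, C8-C7, N6-O4 and C2-O1 have to be made and which broken across `N#Cc1ccc(-c2cc[c:8](-[c:7]3[n:6][o:4][c:2](=O)[o:1]3)cn2)cc1>>N#Cc1ccc(-c2cc[c:8]([N:6]=[C:7]=[O:1])cn2)cc1.O=[C:2]=[O:4]`? As drawn, from left to right, this step is a loss of carbon dioxide from a dioxazolone to an isocyanate (the Lossen type).

What stands on the left side? One molecule, `N#Cc1ccc(-c2cc[c:8](-[c:7]3[n:6][o:4][c:2](=O)[o:1]3)cn2)cc1`. Its core is a pyridine ring with two substituted ring carbons. One of them, next to the ring nitrogen, bears a phenyl ring with a cyano group para to the link. The other, C8, stands para to that carbon and bears the dioxazolone. C8 carries no hydrogen, and each of its two ring neighbours carries one; the ring nitrogen is bonded to one of those neighbours.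

How is the five-membered ring built? Its atoms run C7, N6, O4, C2, O1, and the ring closes from O1 back to C7. C2 carries a carbonyl oxygen outside the ring, and C7 is the ring atom bonded to C8.

What stands on the right side? Two molecules, `N#Cc1ccc(-c2cc[c:8]([N:6]=[C:7]=[O:1])cn2)cc1` and `O=[C:2]=[O:4]`. In the isocyanate, C8 bears N6, which is double-bonded to C7, and C7 is double-bonded to O1. The other molecule is carbon dioxide: C2 double-bonded to O4 and to the oxygen that it carried as a carbonyl group.

Which bonds are new and which are gone? C8-N6 forms, so N6 now stands on the pyridine carbon that held C7. C8-C7, N6-O4 and C2-O1 break, and the five-membered ring opens into two pieces. C7-O1 rises to a double bond, and O4-C2 rises to a double bond.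

Both levels are run on one set of geometries, from B3LYP-D3(BJ)/def2-SVP; reaction energies are differences between the separate, relaxed molecules of the two sides; all energies are electronic energies in the gas phase. At B3LYP-D3(BJ)/def2-SVP this step's reaction energy is -42.2 kcal/mol; at B3LYP-D3(BJ)/def2-TZVP it is -45.9 kcal/mol; the shift is -3.7 kcal/mol. Over 256 counted steps of this class, shifts run from -4.5 kcal/mol to -3.5 kcal/mol in eight cases of ten, with a median of -3.9 kcal/mol; among those counted, this step lies inside that span. As to a further step of the class, the class's rule gives that step's reaction energy at B3LYP-D3(BJ)/def2-TZVP as the one at B3LYP-D3(BJ)/def2-SVP less 3.9 kcal/mol, give or take 0.6 kcal/mol (how far that span reaches from its median); the margin is on the shift between the two levels alone, not on how accurate either level is. This step by the rule: -42.2 kcal/mol less 3.9 kcal/mol comes to -46.1 kcal/mol, against -45.9 kcal/mol at B3LYP-D3(BJ)/def2-TZVP; the difference, 0.2 kcal/mol, is inside the margin.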